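`C[N-:1][N+:2]#[C:5]C(F)(F)F.CCC[C:3](C)=[CH2:4]`

Five atoms make up the ring in which the bonds change here: N1, N2 and C5 of one reactant, C3 and C4 of the other. The step as drawn is `C[N-:1][N+:2]#[C:5]C(F)(F)F.CCC[C:3](C)=[CH2:4]>>CCC[C@:3]1(C)[C:5](C(F)(F)F)=[N:2][N:1](C)[CH2:4]1`. The step drawn here, read from left to right, is a 1,3-dipolar cycloaddition of a nitrile imine to an alkene.

In the nitrile imine `C[N-:1][N+:2]#[C:5]C(F)(F)F`, N1 carries a methyl group and is joined to N2, N2 is drawn with a triple bond to C5, and C5 holds the trifluoromethyl group. The alkene `[CH2:4]=[C:3](C)CCC` has its double bond between C3 and C4: C4 is a methylene end, and C3 bears a methyl group and a propyl chain. Two bonds form, C5-C3 and N1-C4, and C3-C4 drops to a single bond. In the product `CCC[C@@:3]1(C)[CH2:4][N:1](C)[N:2]=[C:5]1C(F)(F)F`, a five-membered ring runs through C3, C5, N2, N1 and C4. There C5 keeps the trifluoromethyl group, N1 keeps its methyl group, C3 keeps its methyl group and propyl chain, and C5-N2 is drawn as a double bond.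

The setting, unless another is named: electronic energy, B3LYP-D3(BJ)/def2-SVP, the gas phase, with a barrier measured from the complex of the two partners. In addition, the bond orders are of Wiberg's kind, in the IAO basis and the charges are IAO charges. The path has a single stage. The two drawn ends leave three matters open: the height of the climb, the place of the transition state on the path, and the progress of the bond changes at that place.

How high does the path climb? The calculation returns a 10.2 kcal/mol barrier in electronic energy above the complex of the two partners at B3LYP-D3(BJ)/def2-SVP in the gas phase and a 13.2 kcal/mol barrier in electronic energy above the complex of the two partners at ωB97M-V/def2-TZVP//B3LYP-D3(BJ)/def2-SVP in the gas phase.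

Where does the transition state lie? 33% of the stretch of the path in which the bonds change lies before the transition state. The atoms to look at are C5 and C3, and N1 and C4, the two pairs that the new bonds join. The point at 33% of the stretch of the path in which the bonds change has an electronic energy at B3LYP-D3(BJ)/def2-SVP in the gas phase of 10.2 kcal/mol above the complex of the two partners, with 2.36 Å for C5-C3 (bond order 0.23), 2.43 Å for N1-C4 (0.21).

How far have the bond changes come at the transition state? Judged by how far the bond changes have come at the transition state, 23% on average (under 40% early, over 60% late), the transition state is early; the per cent of the stretch says where it lies on the way, which is another measure.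

Past the transition state, the same two pairs of atoms, C5 with C3 and N1 with C4, remain the ones to read. The point at 97% of the stretch of the path in which the bonds change has an electronic energy at B3LYP-D3(BJ)/def2-SVP in the gas phase of 39.4 kcal/mol below the complex of the two partners, with 1.65 Å for C5-C3 (bond order 0.92), 1.65 Å for N1-C4 (0.90).

From the point at 97% of that stretch the energy has 22.5 kcal/mol yet to fall to the minimum at the product end of the path. For the whole step, the calculation gives a reaction energy of -61.9 kcal/mol in electronic energy between the minima at the two ends of the path at B3LYP-D3(BJ)/def2-SVP in the gas phase.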